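The bonds to be made and broken stand in the drawing `CCC/[C:9]([CH2:3]CC)=[O+:8]/[O-:6]>>CCC/[C:9](=[CH:3]/CC)[O:8][OH:6]`: H3-O6 forms and H3-C3 breaks.

As drawn, from left to right, this step is a 1,4-shift of a hydrogen from the syn alkyl group of a carbonyl oxide to its end oxygen.

What is the reactant? It is a carbonyl oxide. C9 bears a propyl group and the chain that begins at C3, and it is double-bonded to O8. O8 is single-bonded to O6; O8 carries the formal positive charge and O6 the formal negative charge.

What sits at the atoms that H3 leaves and reaches? C3 is a methylene carbon: it bears H3, one further hydrogen and an ethyl group, and it is bonded to C9. O6 is a terminal oxygen, bonded to O8 alone.

Which other bonds change in the drawing? C3-C9 rises to a double bond, and C9-O8 drops to a single bond.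

What is new in the product? It is a neutral alkenyl hydroperoxide: O6 bears the former H3, C3 bears one hydrogen and the ethyl group, and the formal charges are gone.

One level throughout, B3LYP-D3(BJ)/def2-SVP, geometries and harmonic frequencies included; 298.15 K, an ideal gas at 1 atm; in this class one molecule passes through the saddle point; each barrier is taken from the reactant at its lowest located minimum.

From electronic to Gibbs free energy a barrier adds three changes: zero-point energy, thermal enthalpy, and entropy times minus the temperature.

This step has an electronic barrier of 18.4 kcal/mol; in free energy it stands at 16.0 kcal/mol: a correction of -2.4 kcal/mol.

Counted over 52 of the class's steps, the correction has a median of -2.5 kcal/mol; the middle four fifths reach from -3.5 kcal/mol to -2.1 kcal/mol; the step told here lies inside that range.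

With 2.5 kcal/mol taken off, the electronic barrier met the barrier in free energy within 1.0 kcal/mol in at least four of five counted steps; the same serves for a further step of the class.

What the median correction gives here, 15.9 kcal/mol, misses the computed 16.0 kcal/mol by 0.1 kcal/mol: inside the margin.

How often such an estimate holds was counted on some computed cases of the class; for further cases it may hold less often.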